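`C[NH:1][NH:8][NH:6][CH:3]=O>>C[NH:1][CH:3]=O.[H]/[N:6]=[N:8]/[H]` is the first reaction and `C=[CH:4][C:12](C)(C)[O:10][OH:5]>>C[C:12](C)=[O+:10][O-:5].C=[CH2:4]` is the second reaction. I read drawings like these the way I read any scheme before planning a synthesis: find what is attached to what, then find which connections have changed on the right-hand side.

Take the first reaction. What goes in is `C[NH:1][NH:8][NH:6][CH:3]=O`, a chain of three nitrogen atoms in a row with a different cap at each end. N1 carries a methyl group. N8 sits in the middle of the chain, bonded to N1 and to N6. N6 carries a formyl group through C3, and C3 holds the carbonyl oxygen and a hydrogen of its own. Each nitrogen in the chain also carries a hydrogen, and all the links along the chain are drawn single. The one double bond in the starting structure is the carbonyl.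

Now the changes. The N6-C3 bond breaks, which frees the formyl group from its nitrogen. The N8-N1 bond breaks too. The N1-C3 bond forms, and the formyl carbon ends up on the nitrogen that carries the methyl group. The N6-N8 bond rises to a double bond. At the saddle point the reacting atoms N1, N8, N6 and C3 form a ring of four atoms. The right-hand side holds `C[NH:1][CH:3]=O`, a formamide with its methyl group on nitrogen, and `[H]/[N:6]=[N:8]/[H]`, diazene, with N6 doubly bonded to N8 and a hydrogen on each. The amide link is there on both sides of the arrow: on N6 at the start, on N1 at the end. What is new is the nitrogen-nitrogen double bond. Every hydrogen in the drawing stays on the atom that carried it at the start, and the whole change is a reshuffle of heavy atoms.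

All barriers here stand at ωB97M-V/def2-TZVP on geometries from B3LYP-D3(BJ)/def2-SVP in the gas phase; each barrier is counted from the minimum at the reactant end of the path. Zero-point and thermal terms come from a frequency calculation at B3LYP-D3(BJ)/def2-SVP, at 298.15 K. For the first reaction, in kcal/mol: 63.3 in electronic energy, 61.1 with zero-point energy, 60.8 as an enthalpy, 61.9 as a free energy (harmonic, 1 atm), 61.6 as a free energy (low modes after Grimme, 1 M).

The second reaction starts from `C=[CH:4][C:12](C)(C)[O:10][OH:5]`, with oxygen where the other drawing has nitrogen. C12 carries two methyl groups, the vinyl group through C4, and O10. O10 is bonded to O5, and O5 holds H5. That end of the molecule is a hydroperoxide group. The other carbon of the vinyl group carries no label and stays double-bonded to C4.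

The O5-H5 bond breaks and the C4-H5 bond forms, so H5 crosses from oxygen to the vinyl carbon. The C12-C4 bond breaks, which cuts the vinyl group away from the carbon that held it. The C12-O10 bond rises to a double bond. The right-hand side holds `C=[CH2:4]`, ethene, with the former H5 now on C4, and `C[C:12](C)=[O+:10][O-:5]`, a carbonyl oxide. In the carbonyl oxide C12 still carries its two methyl groups, O10 bears a formal plus charge and O5 a formal minus charge. The starting structure has no formal charges, and the pair on O10 and O5 is new.

From electronic energy to free energy, the second reaction's barrier in kcal/mol reads 63.8 (electronic energy), 60.5 (zero-point energy added), 60.2 (enthalpy), 60.9 (free energy, harmonic, 1 atm), 60.7 (free energy, low modes after Grimme, 1 M). Moving the standard state from 1 atm to 1 M leaves both free-energy barriers as they are: in each reaction one species goes in and one saddle point comes out. What is left of the last step once the standard state is set aside, -0.3 in the first reaction and -0.2 kcal/mol in the second, is the low modes' treatment after Grimme.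

Read the two schemes next to each other and a common shape appears. In each reaction one bond forms, two bonds break and one bond rises to a double bond. The new double bond joins nitrogen to nitrogen in the first reaction and carbon to oxygen in the second reaction. The new single bond joins nitrogen to carbon in the first reaction and hydrogen to carbon in the second reaction. The groups differ as well: a formyl group on a nitrogen chain in the one drawing, a vinyl group and a hydroperoxide group in the other. Formal charges appear on the right-hand side of the second reaction alone.

With the nitrogen chain and the hydroperoxide side by side, in the second reaction a hydrogen is among the atoms whose bonds form or break, in the first reaction none is; both start from one molecule and end as more than one; the two are paired because their electronic barriers lie within 5.0 kcal/mol, their heavy atoms within three, they share no molecule and are not of one class. The two barriers lie within 1.0 kcal/mol of each other at both ends of the series, in electronic energy and in free energy (low modes after Grimme, 1 M). Zero-point energy gives +1.1, the step to enthalpy 0.0, the step to free energy +0.4 and the last step -0.1 kcal/mol to the first reaction's barrier less the second's: in sum +1.4 kcal/mol, from -0.5 kcal/mol in electronic energy to +0.9 kcal/mol in free energy (low modes after Grimme, 1 M); a plus raises the first reaction's barrier against the second's. The largest of the four parts is that of zero-point energy; in 81 of every 100 pairs of this kind (a hydrogen at the changing bonds in one reaction alone; both from one molecule to more than one) chosen as this one is, computed alike, in which one step leads at all, the same step leads. Zero-point energy shifts the second reaction's barrier by -3.3 and the first reaction's by -2.2 kcal/mol; the lower of the two steps is the second reaction's.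

The O5-H5 bond sits at the open end of the hydroperoxide group, on the oxygen bonded to O10. As drawn, the first reaction starts with seven bonds to hydrogen, the second with ten. The first reaction has seven modes above 2,500 cm-1 in the reactant and seven at the saddle point; the second has ten and nine; in both the first count equals the number of bonds to hydrogen atoms; in the second reaction one bond to hydrogen breaks, O5-H5, and one such mode is missing at the saddle point; in the first reaction none breaks and none is missing. The modes above 2,500 cm-1 move the first reaction's barrier by -0.5 and the second's by -5.4 kcal/mol: the second reaction's part is the lower; all other modes together move the first's by -1.7 and the second's by +2.1 kcal/mol. In this pair, as in 82 of 100 of its kind, the lower zero-point step is that of the reaction with a hydrogen among the atoms whose bonds form or break; here every pair of the kind is counted, whichever step leads, and only the two zero-point steps are compared. The modes above 2,500 cm-1 are the stretches of the bonds to hydrogen; in the second reaction the hydrogen whose bond breaks has no such stretch at the saddle point, and that stretch's zero-point energy comes off the barrier; of the gap of 4.9 kcal/mol that the modes above 2,500 cm-1 put between the two zero-point steps, all other modes together close 3.8 kcal/mol again.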